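Which bonds have to be made and broken in `O=[N+]([O-])c1ccc(/[N:8]=[CH:3]/[CH:7]=[N+:2]=[N-:5])cc1>>O=[N+]([O-])c1ccc(-[n:8]2[n:5][n:2][cH:7][cH:3]2)cc1`?

As drawn, from left to right, this step is a ring closure of an alpha-diazoimine to a 1,2,3-triazole. N8-N5 forms, and no bond between labelled atoms is gone on the product side.

What is the molecule on the left? It is an open chain with an imine at one end and a diazo group at the other. N8 is the imine nitrogen, double-bonded to C3, and it carries a benzene ring with a nitro group in the para position. C3 bears one hydrogen and is singly bonded to C7. C7 also bears one hydrogen and holds the diazo group through N2, which has a formal positive charge, while the end atom N5 has a formal negative charge.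

What is the molecule on the right? It has a five-membered ring of three nitrogens in a row and two carbons, with no formal charge on any ring atom. N8, the ring atom that bears the benzene ring, is bonded to N5 and C3.

How do the remaining drawn bonds differ? Written with localised bonds, N8-C3 and C7-N2 each drop to a single bond and C3-C7 rises to a double bond.

One set of geometries, optimised at B3LYP-D3(BJ)/def2-SVP, serves both levels; the energies are electronic, in the gas phase; reaction energies are differences between the minima at the two ends of the path. This step's reaction energy is -14.6 kcal/mol at B3LYP/def2-SVP and -15.8 kcal/mol at B3LYP-D3(BJ)/def2-SVP: the reaction energy shifts by -1.2 kcal/mol. In this class, with 38 steps counted, the same change of level shifts the reaction energy by -0.9 kcal/mol in the median, by -1.2 kcal/mol to -0.9 kcal/mol in eight of ten; this step is among those counted and lies at the lower end of that span. With a further step of this class in hand, take 0.9 kcal/mol off the value at B3LYP/def2-SVP, and the result estimates that step's reaction energy at B3LYP-D3(BJ)/def2-SVP; 0.3 kcal/mol is the margin, as far as that span reaches from the median; what the margin covers is the shift's spread among the counted steps, not the error of either level. This step by the rule: -14.6 kcal/mol less 0.9 kcal/mol comes to -15.5 kcal/mol; the value computed at B3LYP-D3(BJ)/def2-SVP is -15.8 kcal/mol; the difference, 0.3 kcal/mol, is inside the margin.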